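Problem. For the step `C[C:8]1=CC[CH2:5][C@H:2]1[OH:3]>>C[C:8]1=CC[C@@H:5]1[CH:2]=[O:3].[H][H]`, how high is the barrier, and what is the reaction energy? The convention for the answer is this: barriers are counted from the reactant as the data set optimised it; unless something else is named they are given in electronic energy with zero-point energy, in the gas phase, at B97-D3/def2-mSVP. The energies at B97-D3/def2-mSVP are those of the data set of Grambow, Pattanaik and Green; the set checked that the motion of the imaginary mode fits the bonds that change and reports no path followed down from the saddle point; bond orders, charges and any energy named at B3LYP-D3(BJ)/def2-SVP are ours, on the data set's geometries.

Solution. The reactant `C[C:8]1=CC[CH2:5][C@H:2]1[OH:3]` is a five-membered carbon ring with a ring double bond that bears a methyl group on C8. Next to C8 sits the carbinol carbon C2, which carries the hydroxyl group O3-H3. On the other side of C2 sits the methylene carbon C5 with its hydrogen H5. The products are `CC1=CC[C@@H]1C=O`, a four-membered ring with an aldehyde group outside it, and `[H][H]`.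

Setting the two drawings side by side gives the list of bonds. C5-H5 breaks and O3-H3 breaks, and the two hydrogens are joined as H5-H3 forms. C8-C2 breaks and C8-C5 forms, so C2 is no member of the ring in the product and the ring has one atom fewer. C2-O3 rises to a double bond. The reacting atoms H5, C5, C8, C2, O3 and H3 form a ring of six atoms at the transition state.

Three questions remain open. How far has the hydrogen part of the change come at the saddle point, how far the carbon part, and what does the whole cost?

For all that concerns bond orders, by bond order is meant the Wiberg bond order in the IAO basis, by charge the IAO charge, at B3LYP-D3(BJ)/def2-SVP on the data set's geometries. On the hydrogen part: C5-H5 has made 78% of its change in bond order at the transition state, and O3-H3 has made 76% of its change in bond order. For the new bond between the two hydrogens, H5-H3 has made 71% of its change in bond order. In geometry the calculation gives an H5-H3 distance of 0.84 Å, to be set beside an H5-H3 distance of 0.75 Å in the products as the data set optimised them together.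

What of the carbon skeleton? Here C8-C2 has made 17% of its change in bond order at the transition state, and C8-C5 has made 22% of its change in bond order. The calculation gives a C8-C2 distance of 1.59 Å and a C8-C5 distance of 2.10 Å. The carbonyl bond shows a bond order of 1.21 for C2-O3. On the two parts against each other: at the transition state, H5-H3 is further along than C8-C5, and at the transition state, O3-H3 is further along than C8-C2. As a measure over the whole set of bonds the calculation gives a synchronicity of 0.68 at the transition state. Where does the saddle point stand between the two sides? Here the several forming and breaking bonds have made 53% of their change in bond order on average at the transition state, and this is a central transition state. The saddle point has a single imaginary frequency of 649i cm-1.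

How high, then, is the cost of breaking three bonds in one six-atom ring? The calculation gives a 91.6 kcal/mol barrier in electronic energy with zero-point energy at B97-D3/def2-mSVP in the gas phase (above the reactant as the data set optimised it). For the balance between the two sides it gives a reaction energy of 30.4 kcal/mol in electronic energy with zero-point energy at B97-D3/def2-mSVP in the gas phase (between the two sides as the data set optimised them). For the back reaction it gives a reverse barrier of 61.3 kcal/mol in electronic energy with zero-point energy at B97-D3/def2-mSVP in the gas phase (above the products as the data set optimised them together, as one complex).

The answer: a barrier of 91.6 kcal/mol in electronic energy with zero-point energy at B97-D3/def2-mSVP in the gas phase (above the reactant as the data set optimised it); a reaction energy of 30.4 kcal/mol in electronic energy with zero-point energy at B97-D3/def2-mSVP in the gas phase (between the two sides as the data set optimised them).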